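`O=[C:7]1[O:9][C@@H:6]2[CH:10]=[CH:1][C@@:11]1(C(F)(F)F)[C:5](C(F)(F)F)=[CH:2]2>>O=[C:7]=[O:9].FC(F)(F)[c:11]1[cH:1][cH:10][cH:6][cH:2][c:5]1C(F)(F)F`

`CO[C@:11]12[CH:1]=[CH:10][C@H:6]([O:9][C:7]1=O)[CH:2]=[C:5]2C(F)(F)F>>CO[c:11]1[cH:1][cH:10][cH:6][cH:2][c:5]1C(F)(F)F.O=[C:7]=[O:9]`

Taken from left to right as drawn, the one reaction is a retro-Diels-Alder loss of carbon dioxide from the bicyclic adduct of a 2-pyrone and an alkyne and so is the other.

The single change between the two structures is the group on C11: the trifluoromethyl member carries a trifluoromethyl group there, the methoxy member a methoxy group. On the left-hand side of each reaction stands one bicyclic molecule. C11 and C6 are its two bridgeheads, and three bridges run between them: C1 and C10 joined by a double bond, C5 and C2 joined by a double bond, and the ester link of C7 and O9, with C7 bearing the carbonyl oxygen. On the right-hand side stand two molecules: carbon dioxide, made of C7, O9 and the carbonyl oxygen, and a benzene ring made of C11, C1, C10, C6, C2 and C5. Two bonds are gone: C11-C7 breaks and C6-O9 breaks. No new bond joins two atoms that were apart on the left-hand side. O9-C7 rises to a double bond. In the ring, C11-C1, C11-C5, C10-C6 and C6-C2 gain double-bond character, and the double bonds C1-C10 and C5-C2 become ring bonds of the benzene. The changed group sits directly on C11, an atom whose bonds change: on the left-hand side on the bridgehead that holds C7, on the right-hand side on the ring carbon that has lost C7 and stands next to C1 and C5. C6, the end of the other broken bond, lies across the ring from it.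

Lower means further towards the negative; at 1.0 kcal/mol or less apart, two reaction energies are too close to call; for both members the reaction energy is taken between the separate, relaxed molecules of the two sides, right-hand side less left-hand side; structures are not part of the comparison: reactants and products are the gas-phase ones in both media; what is compared throughout is the electronic reaction energy at B3LYP-D3(BJ)/def2-SVP.

In the gas phase, -50.4 kcal/mol is computed as the reaction energy of the trifluoromethyl member, -55.0 kcal/mol as that of the methoxy member, so that the methoxy member lies 4.6 kcal/mol lower.

The trifluoromethyl member's reaction energy in a conductor-like polarizable continuum model of acetonitrile amounts to -47.5 kcal/mol, the methoxy member's to -52.8 kcal/mol: a difference of 5.3 kcal/mol, and the methoxy member lies lower.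

The difference, the methoxy member's reaction energy less the trifluoromethyl member's, is itself a reaction energy: that of a formal exchange, the methoxy member's reaction run forwards and the trifluoromethyl member's run backwards.

On going from the gas phase to the conductor-like model of acetonitrile the reaction energy of the trifluoromethyl member shifts by +2.9 kcal/mol, the one of the methoxy member by +2.2 kcal/mol; the difference between the two changes by 0.7 kcal/mol, from -4.6 kcal/mol to -5.3 kcal/mol.

In this class, where 326 pairs of 245 reactions are counted, a pair's difference changes by a median of 0.3 kcal/mol, against 3.1 kcal/mol for a reaction energy alone, both as sizes; in eight pairs out of ten the change is 0.5 kcal/mol or less; of 247 pairs with a lower member in the gas phase, that member is still the lower in the conductor-like model of acetonitrile in 234, the other one in none, and the call is too close in 13; this pair is part of that count.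

On a further pair from this class, carry the difference in the gas phase over unchanged; eight times out of ten the difference in the conductor-like model of acetonitrile lies within 0.5 kcal/mol of that; the ranking is kept in 234 of 247 ranked pairs; the 0.3 kcal/mol of a difference compares with 3.1 kcal/mol for a reaction energy on its own: at least double; agreement between the two settings is counted; the accuracy of the continuum model is a separate matter.

This pair's own difference changes by 0.7 kcal/mol between the two settings, outside the rule's 0.5 kcal/mol; the methoxy member stays the lower member, in the gas phase and in the conductor-like model of acetonitrile.

How often such an estimate holds was counted on some computed cases of the class; for further cases it may hold less often.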